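In `C/[N:3]=[C:9](\C)[O:2][c:1]1cccc(-c2ncco2)c1>>C[N:3]([C:9](C)=[O:2])[c:1]1cccc(-c2ncco2)c1`, the bond C1-N3 has to form and the bond C1-O2 has to break. As drawn, from left to right, this step is a Chapman rearrangement.

C1 is a carbon of the benzene ring, and that ring also carries, meta to C1, a five-membered ring with one nitrogen and one oxygen. C9 bears a methyl group, and N3 bears another. In the drawing, O2-C9 rises to a double bond and C9-N3 drops to a single bond, while C9 stays attached to both O2 and N3. So the benzene ring changes its partner from O2 to N3.

What has to be known? How high does the saddle point between these two structures stand, how far apart do the two ends lie, and how much does each number depend on the level?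

The geometries come first: the saddle point and the minima on both sides were optimised at B3LYP-D3(BJ)/def2-SVP, and every other level here is a single point on those geometries. Unless something else is named, an energy here is an electronic energy at B3LYP-D3(BJ)/def2-SVP in the gas phase, and a barrier is counted from the reactant at its lowest located minimum. On that footing, the calculation gives a barrier of 40.4 kcal/mol in electronic energy above the reactant at its lowest located minimum at B3LYP-D3(BJ)/def2-SVP in the gas phase. The step as a whole carries a -21.0 kcal/mol reaction energy in electronic energy between the separate, relaxed molecules of the two sides at B3LYP-D3(BJ)/def2-SVP in the gas phase.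

What becomes of these numbers at B3LYP-D3(BJ)/6-31G(d)? The saddle point now carries a barrier of 40.7 kcal/mol in electronic energy above the reactant at its lowest located minimum at B3LYP-D3(BJ)/6-31G(d)//B3LYP-D3(BJ)/def2-SVP in the gas phase. For the two ends there is a -19.7 kcal/mol reaction energy in electronic energy between the separate, relaxed molecules of the two sides at B3LYP-D3(BJ)/6-31G(d)//B3LYP-D3(BJ)/def2-SVP in the gas phase. In electronic energy in the gas phase, the change from B3LYP-D3(BJ)/def2-SVP to B3LYP-D3(BJ)/6-31G(d)//B3LYP-D3(BJ)/def2-SVP moves the barrier, counted from the reactant at its lowest located minimum, by 0.3 kcal/mol, which counts as about the same.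

A sceptic asks next about PBE0-D3(BJ)/def2-SVP. On the same geometries, the calculation yields a barrier of 38.7 kcal/mol in electronic energy above the reactant at its lowest located minimum at PBE0-D3(BJ)/def2-SVP//B3LYP-D3(BJ)/def2-SVP in the gas phase. The two ends come out with a -22.0 kcal/mol reaction energy in electronic energy between the separate, relaxed molecules of the two sides at PBE0-D3(BJ)/def2-SVP//B3LYP-D3(BJ)/def2-SVP in the gas phase. In electronic energy in the gas phase, the change from B3LYP-D3(BJ)/def2-SVP to PBE0-D3(BJ)/def2-SVP//B3LYP-D3(BJ)/def2-SVP lowers the barrier, counted from the reactant at its lowest located minimum, by 1.7 kcal/mol.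

And at PBE0-D3(BJ)/def2-TZVP? Here the saddle point has a barrier of 38.4 kcal/mol in electronic energy above the reactant at its lowest located minimum at PBE0-D3(BJ)/def2-TZVP//B3LYP-D3(BJ)/def2-SVP in the gas phase. The step as a whole has a -20.4 kcal/mol reaction energy in electronic energy between the separate, relaxed molecules of the two sides at PBE0-D3(BJ)/def2-TZVP//B3LYP-D3(BJ)/def2-SVP in the gas phase. In electronic energy in the gas phase, the change from B3LYP-D3(BJ)/def2-SVP to PBE0-D3(BJ)/def2-TZVP//B3LYP-D3(BJ)/def2-SVP lowers the barrier, counted from the reactant at its lowest located minimum, by 2.0 kcal/mol.

Two levels remain to be checked, and ωB97X-D/def2-SVP comes first. On those geometries, the saddle point comes with a barrier of 41.0 kcal/mol in electronic energy above the reactant at its lowest located minimum at ωB97X-D/def2-SVP//B3LYP-D3(BJ)/def2-SVP in the gas phase. The two ends come out with a -22.7 kcal/mol reaction energy in electronic energy between the separate, relaxed molecules of the two sides at ωB97X-D/def2-SVP//B3LYP-D3(BJ)/def2-SVP in the gas phase. In electronic energy in the gas phase, the change from B3LYP-D3(BJ)/def2-SVP to ωB97X-D/def2-SVP//B3LYP-D3(BJ)/def2-SVP moves the barrier, counted from the reactant at its lowest located minimum, by 0.6 kcal/mol, which counts as about the same.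

What remains at ωB97X-D/6-311+G(d,p)? The saddle point there carries a barrier of 40.6 kcal/mol in electronic energy above the reactant at its lowest located minimum at ωB97X-D/6-311+G(d,p)//B3LYP-D3(BJ)/def2-SVP in the gas phase. For the whole step, the calculation has a -22.4 kcal/mol reaction energy in electronic energy between the separate, relaxed molecules of the two sides at ωB97X-D/6-311+G(d,p)//B3LYP-D3(BJ)/def2-SVP in the gas phase. In electronic energy in the gas phase, the change from B3LYP-D3(BJ)/def2-SVP to ωB97X-D/6-311+G(d,p)//B3LYP-D3(BJ)/def2-SVP moves the barrier, counted from the reactant at its lowest located minimum, by 0.2 kcal/mol, which counts as about the same.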